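Here is the step I am looking at, `C[C:3]1=[CH:5][CH2:8][S:6](=O)(=O)[CH2:1][CH:2]=[C:10]1c1ccccn1>>C/[C:3]([CH:5]=[CH2:8])=[C:10](\c1ccccn1)[CH:2]=[CH2:1].O=[S:6]=O`: what happens to its atoms, and what margin do I keep on its barrier?

Two bonds have to be broken, C8-S6 and C1-S6, and no pair of unbonded atoms has to be joined. Both of these bonds run to S6, the sulfur atom that bears two doubly bonded oxygens. The step drawn here, read from left to right, is a cheletropic loss of sulfur dioxide from a 2,7-dihydrothiepine 1,1-dioxide to a hexa-1,3,5-triene whose middle double bond is cis along the chain. In the triene that forms, the chain runs cis through the middle double bond, so the two other groups on that bond, one of them a methyl group, stand cis to each other; whether the bond is labelled E or Z depends only on the priority ranks of its groups.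

Now take the reactant as drawn. Its ring has seven atoms, in the order S6, C1, C2, C10, C3, C5, C8. C1 and C8 are the two methylene carbons on either side of S6, and C2 and C5 each carry one hydrogen. C2 is double-bonded to C10, and C5 is double-bonded to C3. C10 and C3 are neighbours in the ring. C10 bears a pyridine ring, joined through the carbon next to its nitrogen, and C3 bears a methyl group.

With C8-S6 and C1-S6 broken, the ring is open, and S6 with its two oxygens is a separate molecule of sulfur dioxide. The other product is a chain of six carbons, C8, C5, C3, C10, C2, C1. C8-C5 rises to a double bond, C3-C10 rises to a double bond, and C2-C1 rises to a double bond. C5-C3 drops to a single bond, and C10-C2 drops to a single bond. C1 and C8 are now methylene ends. C3 now bears the methyl group and a vinyl group made of C5 and C8, and C10 bears the pyridine ring and a vinyl group made of C2 and C1.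

One level throughout, B3LYP-D3(BJ)/def2-SVP, geometries and harmonic frequencies included; 298.15 K, an ideal gas at 1 atm; in this class one molecule passes through the saddle point; each barrier is taken from the reactant at its lowest located minimum. From electronic to Gibbs free energy a barrier adds three changes: zero-point energy, thermal enthalpy, and entropy times minus the temperature. The electronic barrier of this step, 23.4 kcal/mol, becomes 18.2 kcal/mol in free energy: the correction amounts to -5.2 kcal/mol. Over 109 counted steps of the class: a median correction of -4.0 kcal/mol, -4.7 kcal/mol to -3.1 kcal/mol for four in five; this step's correction lies under that range. With 4.0 kcal/mol taken off, the electronic barrier met the barrier in free energy within 0.9 kcal/mol in at least four of five counted steps; the same serves for a further step of the class. Checked on this step itself: 19.4 kcal/mol from the rule, 18.2 kcal/mol from the calculation, a distance of 1.2 kcal/mol, outside the margin.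

How often such an estimate holds was counted on some computed cases of the class; for further cases it may hold less often.

This step's electronic barrier is better taken from ωB97M-V/def2-TZVP, which on the same geometries gives 40.4 kcal/mol.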